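As drawn, the step `CCC[C:7]#[N+:5][S-:3].C[C:2](C)=[CH2:6]>>CCC[C:7]1=[N:5][S:3][C:2](C)(C)[CH2:6]1` puts a propyl chain on C7, and C7 is joined to N5 by a triple bond. N5 carries the positive formal charge, and S3, bonded to N5, carries the negative one. On the partner molecule, C2 bears two methyl groups, whereas C6 is a bare methylene end, joined to C2 by a double bond.

Reading across the arrow, two bonds form: C7-C6 and S3-C2. C7-N5 is drawn triple on the left and double on the right, and C6-C2 drops to a single bond. The product `CCC[C:7]1=[N:5][S:3][C:2](C)(C)[CH2:6]1` carries no formal charge and has a ring of five atoms, in which the propyl chain stays on C7 and both methyl groups stay on C2. The step drawn here, read from left to right, is a 1,3-dipolar cycloaddition of a nitrile sulfide to an alkene.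

The saddle point and the minima on both sides were optimised at B3LYP-D3(BJ)/def2-SVP, and each other level in this discussion is a single point on those structures. How high is the barrier to this ring closure? How far does that number differ from one level to another, and how far does the reaction energy differ? The comparison concerns this one saddle point and leaves open which level is right.

Unless something else is named, an energy here is an electronic energy at B3LYP-D3(BJ)/def2-SVP in the gas phase, and a barrier is counted from the separated molecules.

One change of level touches the basis set alone. There, going from B3LYP-D3(BJ)/def2-SVP to B3LYP-D3(BJ)/def2-TZVP//B3LYP-D3(BJ)/def2-SVP, in electronic energy in the gas phase, raises the barrier, counted from the separated molecules, by 3.1 kcal/mol. Two further levels change the functional as well as the basis set. For the first of these, going from B3LYP-D3(BJ)/def2-SVP to M06-2X/6-311+G(d,p)//B3LYP-D3(BJ)/def2-SVP, in electronic energy in the gas phase, raises the barrier, counted from the separated molecules, by 5.3 kcal/mol. For the second, going from B3LYP-D3(BJ)/def2-SVP to ωB97M-V/def2-TZVP//B3LYP-D3(BJ)/def2-SVP, in electronic energy in the gas phase, raises the barrier, counted from the separated molecules, by 5.4 kcal/mol.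

How high, then, does this saddle point stand above the two reactants at each level? For the step that joins C7 to C6 and S3 to C2, keeping the structures of the saddle point and of the minima on both sides as B3LYP-D3(BJ)/def2-SVP gave them, the barrier in electronic energy above the separated molecules in the gas phase is 6.0 kcal/mol at B3LYP-D3(BJ)/def2-SVP, 9.1 kcal/mol at B3LYP-D3(BJ)/def2-TZVP, 11.3 kcal/mol at M06-2X/6-311+G(d,p) and 11.4 kcal/mol at ωB97M-V/def2-TZVP.

Now the whole step, from the two separate reactants to the relaxed ring. For this ring, the calculation gives a reaction energy in electronic energy between the separate, relaxed molecules of the two sides at B3LYP-D3(BJ)/def2-SVP in the gas phase that comes to -42.9 kcal/mol. With the basis set changed alone, there stands a reaction energy in electronic energy between the separate, relaxed molecules of the two sides at B3LYP-D3(BJ)/def2-TZVP//B3LYP-D3(BJ)/def2-SVP in the gas phase that comes to -38.9 kcal/mol. Next comes a reaction energy in electronic energy between the separate, relaxed molecules of the two sides at M06-2X/6-311+G(d,p)//B3LYP-D3(BJ)/def2-SVP in the gas phase that comes to -44.9 kcal/mol. The remaining level closes the series with a reaction energy in electronic energy between the separate, relaxed molecules of the two sides at ωB97M-V/def2-TZVP//B3LYP-D3(BJ)/def2-SVP in the gas phase that comes to -49.1 kcal/mol.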